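Picture somebody who sees only the two drawn molecules and has to say what happens. The forecaster thought at once of a ring closure between a four-carbon chain and a double bond. Let me show you the structures before we follow that thought. The whole change is `CO/[CH:6]=[CH:8]\[CH:3]=[CH2:2].O=C1OC[CH:5]=[CH:7]1>>CO[C@H:6]1[CH:8]=[CH:3][CH2:2][C@@H:5]2COC(=O)[C@H:7]12`. Partner A is `[CH2:2]=[CH:3]/[CH:8]=[CH:6]\OC`, which bears C2, C3, C6 and C8, and partner B is `O=C1[CH:7]=[CH:5]CO1`, which bears C5 and C7. In the chain, the methoxy group stands on C6, and C2 is the methylene end. In the ring of the other molecule, C7 is the carbon joined to the carbonyl group, and C5 is the one next to the ring's methylene group. C2-C5 forms and C6-C7 forms, so a new ring closes.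

How did the reasoning go on from there? The forecaster reasoned that the methoxy group would push electron density along the chain toward C2. It thought that the carbonyl group would leave C5 as the end of the double bond that wants electrons. The forecaster concluded that the contact of these two ends should be the tighter one at the saddle point. The contact at the methoxy-bearing carbon was expected to stay wider, because the forecaster judged bond making there to be less helped by the electrons and hampered by the substituent.

What about the height of the climb? The forecaster judged the unsaturated ring ester to be a dienophile of middling reactivity. It reasoned that the methoxy group would add something to the barrier. It expected a further cost in free energy from bringing two separate molecules into one. As for the place of the saddle point on the path, the forecaster pictured one bond fairly well made and the other still open, so it guessed a central transition state.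

Now to what the calculation has. The reacting atoms form a ring of six atoms at the transition state, and the arrangement is endo. Start with the contact at the chain's unsubstituted end. The optimised saddle point has C2-C5 at 2.08 Å at the transition state. The forecast of 2.12 Å for C2-C5 came out 0.04 Å too long, which counts as a hit. And the other contact, at the methoxy-bearing carbon? There the same structure shows C6-C7 at 2.40 Å. On this second length, the forecast of 2.52 Å for C6-C7 came out 0.12 Å too long, which counts as a hit. For scale, the finished ring has C2-C5 at 1.54 Å at the product end of the path and C6-C7 at 1.55 Å.

Lengths tell you where the atoms stand; how much bond is there? A word on the measure: the bond orders are of Wiberg's kind, in the IAO basis and the charges are IAO charges. By this measure, C2-C5 stands at 47% of its change in bond order at the transition state, and C6-C7 stands at 27% of its change in bond order. The bonds inside the two partners can be asked the same thing. You find a bond order of 1.43 for C3-C8 and a bond order of 1.41 for C2-C3, and across the ring ester's double bond a bond order of 1.41 for C5-C7. Does charge pass between the molecules? Yes: partner A has given up 0.18 e of charge at the transition state.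

Where on the path does all this put the saddle point? Averaged over both contacts, the two forming bonds have made 37% of their change in bond order on average at the transition state. The blind forecast that the transition state would be central does not hold: the transition state is early.

That leaves the energy. You need the convention once: energies are given in free energy (low modes after Grimme, 1 M) at B3LYP-D3(BJ)/def2-SVP in the gas phase, unless something else is named, and a barrier is counted from the separated molecules. The orbital energies come in at this point: the gap from the HOMO of partner A to the LUMO of partner B, 4.1 eV, is smaller than the gap from the HOMO of partner B to the LUMO of partner A, 7.0 eV. What does it cost to bend each molecule into its shape at the saddle point? In the calculation, the electronic distortion energy of partner A at B3LYP-D3(BJ)/def2-SVP in the gas phase, 22.5 kcal/mol, is larger than that of partner B, 13.7 kcal/mol. Against that stands an electronic interaction energy of -22.2 kcal/mol between the two distorted partners at the transition state at B3LYP-D3(BJ)/def2-SVP in the gas phase. The result is a barrier in electronic energy above the separated molecules at B3LYP-D3(BJ)/def2-SVP in the gas phase that comes to 14.1 kcal/mol. The ring closure ends with a reaction energy in free energy (low modes after Grimme, 1 M) between the separate, relaxed molecules of the two sides at B3LYP-D3(BJ)/def2-SVP in the gas phase that comes to -21.0 kcal/mol. How high is the climb once you count in free energy? The computed answer is a barrier in free energy (low modes after Grimme, 1 M) above the separated molecules at B3LYP-D3(BJ)/def2-SVP in the gas phase that comes to 28.3 kcal/mol. Set against that number, the blind forecast of 29.0 kcal/mol for the barrier in free energy (low modes after Grimme, 1 M) above the separated molecules at B3LYP-D3(BJ)/def2-SVP in the gas phase came out 0.7 kcal/mol too high, which counts as a hit. B3LYP-D3(BJ)/def2-SVP puts this step's electronic barrier too low: on the same geometries ωB97M-V/def2-TZVP gives 21.1 kcal/mol.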